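Bonds to track in `CC[C:5]1=[CH:8][N:2](C(=O)OC)[CH2:6]1>>CC[C:5](/[CH:8]=[N:2]/C(=O)OC)=[CH2:6]`: N2-C6 breaks. N2-C8 rises to a double bond, C5-C6 rises to a double bond, and C8-C5 drops to a single bond. The step drawn here, read from left to right, is a ring opening of N-acyl-2-azetines to N-acyl-1-azadienes.

Going back over the left side for my own later use. The ring of `CC[C:5]1=[CH:8][N:2](C(=O)OC)[CH2:6]1` has four atoms. N2 carries a methoxycarbonyl group and C5 carries an ethyl group. C6 is the ring methylene, joined to N2 and C5, while C8 bears one hydrogen and links C5 to N2. On the right, `[CH2:6]=[C:5](/[CH:8]=[N:2]/C(=O)OC)CC` is an open chain: the ethyl group stays on C5, C6 is a methylene end, and N2 keeps its methoxycarbonyl group.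

The drawing says nothing about energy, so here is what I want from the calculation. How high is the saddle point above the reactant? What exactly am I calling the barrier: which kind of energy, counted from where, at which level, in which medium? If the structures stay put and only the level of theory changes, how far does the number move? And where does the step end up relative to where it began?

One saddle point can carry several correct barriers, so the convention comes before any number. Convention for these notes: unless something else is named, barriers are counted from the reactant at its lowest located minimum and given in electronic energy, in the gas phase, at ωB97M-V/def2-TZVP//B3LYP-D3(BJ)/def2-SVP. On that convention the ring opening faces a barrier of 37.4 kcal/mol in electronic energy above the reactant at its lowest located minimum at ωB97M-V/def2-TZVP//B3LYP-D3(BJ)/def2-SVP in the gas phase.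

Now the level of theory, the one thing I vary in these notes. Side by side, keeping the structures of the saddle point and of the minima on both sides as B3LYP-D3(BJ)/def2-SVP gave them, the barrier in electronic energy above the reactant at its lowest located minimum in the gas phase is 35.8 kcal/mol at B3LYP-D3(BJ)/def2-SVP, 39.2 kcal/mol at M06-2X/def2-TZVP, 40.5 kcal/mol at PBE0-D3(BJ)/def2-SVP, 39.0 kcal/mol at ωB97X-D/def2-TZVP and 37.4 kcal/mol at ωB97M-V/def2-TZVP. I also want each shift on a line of its own, set against the level that supplied the geometries. In the calculation, from B3LYP-D3(BJ)/def2-SVP to M06-2X/def2-TZVP//B3LYP-D3(BJ)/def2-SVP the barrier, counted from the reactant at its lowest located minimum, rises by 3.4 kcal/mol; both barriers are in electronic energy in the gas phase. Next, from B3LYP-D3(BJ)/def2-SVP to PBE0-D3(BJ)/def2-SVP//B3LYP-D3(BJ)/def2-SVP the barrier, counted from the reactant at its lowest located minimum, rises by 4.7 kcal/mol; both barriers are in electronic energy in the gas phase. Finally, from B3LYP-D3(BJ)/def2-SVP to ωB97X-D/def2-TZVP//B3LYP-D3(BJ)/def2-SVP the barrier, counted from the reactant at its lowest located minimum, rises by 3.2 kcal/mol; both barriers are in electronic energy in the gas phase.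

That leaves the open-chain end of the path. The ring opening shows a -8.7 kcal/mol reaction energy in electronic energy between the minima at the two ends of the path at B3LYP-D3(BJ)/def2-SVP in the gas phase. The step has a -8.3 kcal/mol reaction energy in electronic energy between the minima at the two ends of the path at ωB97M-V/def2-TZVP//B3LYP-D3(BJ)/def2-SVP in the gas phase.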